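The question is which bonds change, and between which atoms, in `CC(C)[C:2]([C:9](C)=[O:5])=[C:8]=[O:6].C1C[C:1](=[O:4])C1>>CC(C)[C:2]1=[C:9](C)[O:5][C:1]2(CCC2)[O:4][C:8]1=[O:6]`, and what barrier the calculation gives for this step. In `CC(C)[C:2]([C:9](C)=[O:5])=[C:8]=[O:6]`, C2 carries an isopropyl group and two other carbons. One is C9, the carbonyl carbon of an acetyl group, which bears O5 and a methyl group. The other is C8, the central carbon of the ketene, doubly bonded to both C2 and O6. In `C1C[C:1](=[O:4])C1`, C1 is the carbonyl carbon of cyclobutanone: it bears O4 and two methylene groups of the four-membered carbon ring. None of C1, C2, C8 and C9 carries a hydrogen.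

The step drawn here, read from left to right, is a [4+2] cycloaddition of an alpha-oxoketene with a carbonyl compound to a 1,3-dioxin-4-one.

The first molecule supplies the chain O5, C9, C2, C8, with a double bond at each end and the single bond C9-C2 in the middle. The second supplies the pair C1 and O4. Two bonds form: O5-C1 joins the acetyl oxygen to the ketone carbon, and C8-O4 joins the ketene carbon to the ketone oxygen. C1-O4 drops to a single bond. O5-C9 drops to a single bond, and so does C2-C8. C9-C2 rises to a double bond. As drawn, no bond breaks and no hydrogen moves.

The product `C[C:9]1=[C:2](C(C)C)[C:8](=[O:6])[O:4][C:1]2(CCC2)[O:5]1` has a new six-membered ring of C2, C9, O5, C1, O4 and C8. C1 now bears both ring oxygens and stays in the four-membered ring, as the spiro atom shared by the two rings. C9 bears the methyl group and O5, C2 the isopropyl group, and C8 bears O4 and the carbonyl oxygen O6.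

In this class two molecules meet at the saddle point; level, geometries and harmonic frequencies: B3LYP-D3(BJ)/def2-SVP, gas phase; both barriers count from the separated molecules.

The energy that vibrations keep at absolute zero, the zero-point energy, differs between starting point and saddle point: that difference is added.

This reaction's barrier: 2.9 kcal/mol in electronic energy, 4.8 kcal/mol with zero-point energy; the correction is +1.9 kcal/mol.

Over 66 counted reactions of the class: a median of +1.8 kcal/mol, +1.4 kcal/mol to +2.2 kcal/mol for four in five.

Adding 1.8 kcal/mol to the electronic barrier of each of these reactions gave the one with zero-point energy to within 0.4 kcal/mol in at least four cases in five: the margin to keep.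

For this reaction the sum is 4.7 kcal/mol, the computed barrier 4.8 kcal/mol: a gap of 0.1 kcal/mol, inside the margin.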